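In the step `C[SiH:4](C)[CH2:6][C:2](c1ccccc1)=[O:5]>>C[SiH:4](C)[O:5][C:2](c1ccccc1)=[CH2:6]`, the bond Si4-O5 has to be made and the bond Si4-C6 has to be broken. The step drawn here, read from left to right, is a 1,3-shift of a silyl group from carbon to oxygen. The left side is `C[SiH:4](C)[CH2:6][C:2](=[O:5])c1ccccc1`, a ketone in which the carbonyl carbon C2 bears a phenyl ring and the methylene carbon C6. C6 is in turn bonded to Si4, which carries two methyl groups and one hydrogen, while O5 is the carbonyl oxygen, doubly bonded to C2 and bonded to no other atom. The right side is `[CH2:6]=[C:2]([O:5][SiH:4](C)C)c1ccccc1`, a silyl enol ether. Here O5 has two single bonds, one to C2 and one to Si4. C2 bears the phenyl ring and O5 and is doubly bonded to C6, a terminal methylene carbon with two hydrogens and no bond to silicon. In the same step, C2-O5 drops to a single bond and C6-C2 rises to a double bond. Read along the reacting atoms, the chain runs Si4, C6, C2, O5 on the left and C6, C2, O5, Si4 on the right. The two levels differ in how the energy is computed, not in the structures: the geometries are those of B3LYP-D3(BJ)/def2-SVP; reaction energies are differences between the reactant and the product, each at its lowest located minimum; the energies are electronic, in the gas phase. From M06-2X/def2-TZVP to ωB97M-V/def2-TZVP this step's reaction energy goes from -11.1 kcal/mol to -8.0 kcal/mol; the shift is +3.1 kcal/mol. For this class (203 counted steps), the shift has its median at +2.9 kcal/mol; +2.5 kcal/mol to +3.4 kcal/mol holds eight of ten; among those counted, this step lies inside that span. For a further step of this class, the reaction energy at ωB97M-V/def2-TZVP is estimated as the one at M06-2X/def2-TZVP plus 2.9 kcal/mol, usually to within 0.5 kcal/mol, that span's farthest reach from its median; it is the shift's spread that the margin measures: how near either level comes to the true value is another matter. Applied to this step, the rule turns -11.1 kcal/mol into -8.2 kcal/mol (plus 2.9 kcal/mol), against -8.0 kcal/mol at ωB97M-V/def2-TZVP, a gap of 0.2 kcal/mol, inside the margin.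

How often such an estimate holds was counted on some computed cases of the class; for further cases it may hold less often.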